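Notes to self on one nitrone, one alkyne, two ways to join them. Both paths start from the same pair: the nitrone `COC(=O)C[N+:3](=[CH2:4])[O-:7]` and the terminal alkyne `Brc1ccc([C:9]#[CH:1])cc1`. In the nitrone, N3 carries the ester side chain and the formal positive charge, O7 carries the formal negative charge, and C4 is the methylene end, double-bonded to N3. In the alkyne, C9 bears the bromophenyl group and C1 bears the hydrogen.

Both paths also share a plan. C4 and O7 are the two nitrone ends that take up new bonds, and the two alkyne carbons receive them. Two bonds form in the same step and a five-membered ring closes, with N3 and O7 as neighbours in it. C4-N3 drops to a single bond. The alkyne's triple bond ends up as the one double bond of the ring. The ester side chain stays on N3 throughout.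

The fork is purely a matter of which alkyne carbon goes to which nitrone end. The substituted carbon at carbon path is drawn as `COC(=O)C[N+:3](=[CH2:4])[O-:7].Brc1ccc([C:9]#[CH:1])cc1>>COC(=O)C[N:3]1[CH2:4][C:9](c2ccc(Br)cc2)=[CH:1][O:7]1`: C4-C9 forms and O7-C1 forms, giving `COC(=O)CN1CC(c2ccc(Br)cc2)=CO1`. There the bromophenyl carbon sits next to the methylene carbon, and the hydrogen-bearing carbon sits on oxygen. The substituted carbon at oxygen path is drawn as `COC(=O)C[N+:3](=[CH2:4])[O-:7].Brc1ccc([C:9]#[CH:1])cc1>>COC(=O)C[N:3]1[CH2:4][CH:1]=[C:9](c2ccc(Br)cc2)[O:7]1`: C4-C1 forms and O7-C9 forms, giving `COC(=O)CN1CC=C(c2ccc(Br)cc2)O1`. There the bromophenyl carbon sits on oxygen. Same atoms, same ring size, opposite orientation of the alkyne.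

Open questions for these notes. How far have the new bonds come at each transition state? How high is each barrier from the shared starting pair? Which path comes out favoured in the calculation? And where do the two transition states differ?

Convention for bond progress and charges: the bond orders are of Wiberg's kind, in the IAO basis and the charges are IAO charges, at B3LYP-D3(BJ)/def2-SVP. In both transition states the reacting atoms form a ring of five atoms. Taking the substituted carbon at carbon path, the optimised saddle point has C4-C9 at 2.27 Å and O7-C1 at 2.04 Å at the transition state of the substituted carbon at carbon path. How do those two bonds compare in progress? In the calculation, O7-C1 and C4-C9 are about equally far along at the transition state of the substituted carbon at carbon path. The other saddle point has C4-C1 at 2.16 Å and O7-C9 at 2.27 Å at the transition state of the substituted carbon at oxygen path. Where do the two saddle points stand along their paths? The transition state is early in both paths.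

Now the energies. Convention: unless the sentence names something else, read every energy as electronic energy at ωB97M-V/def2-TZVP on geometries from B3LYP-D3(BJ)/def2-SVP in the gas phase and every barrier as measured from the separated molecules. Setting the two paths side by side, going from the substituted carbon at oxygen path to the substituted carbon at carbon path raises the barrier in electronic energy above the separated molecules at ωB97M-V/def2-TZVP//B3LYP-D3(BJ)/def2-SVP in the gas phase by 1.6 kcal/mol, from 9.2 kcal/mol to 10.8 kcal/mol. For the verdict, the substituted carbon at oxygen path is favoured over the substituted carbon at carbon path, of the paths computed. Now the closed rings: the reaction energy in electronic energy between the separate, relaxed molecules of the two sides at ωB97M-V/def2-TZVP//B3LYP-D3(BJ)/def2-SVP in the gas phase on the substituted carbon at carbon path, -53.2 kcal/mol, is higher than that on the substituted carbon at oxygen path, -55.9 kcal/mol.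

Where do the two transition states differ in charge? Begin with the methylene end of the nitrone: the charge on C4 at the transition state of the substituted carbon at oxygen path, -0.19 e, and that at the transition state of the substituted carbon at carbon path, -0.19 e, are about the same. Next, the oxygen end: the charge on O7 at the transition state of the substituted carbon at oxygen path, -0.45 e, is more negative than that at the transition state of the substituted carbon at carbon path, -0.41 e. Then the alkyne carbons, keeping in mind that C9 is the bromophenyl carbon and C1 the hydrogen-bearing carbon on both paths. The substituted carbon at carbon path carries -0.10 e on C9 at the transition state of the substituted carbon at carbon path and -0.14 e on C1. The substituted carbon at oxygen path carries 0.00 e on C9 at the transition state of the substituted carbon at oxygen path and -0.25 e on C1.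

How far does the gap hang on the method? With the geometry's own method, the barrier in electronic energy above the separated molecules at B3LYP-D3(BJ)/def2-SVP in the gas phase on the substituted carbon at oxygen path, 2.9 kcal/mol, is lower than that on the substituted carbon at carbon path, 4.9 kcal/mol.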